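Let us start with what the forecaster had on the desk. It had the two drawn molecules, the list of bonds that change, and the method that was to be used. It had no energy, no length and no bond order from any calculation. You are in the same position for the next few minutes.

Here is the reaction: `F/[CH:3]=[CH:6]/[CH:7]=[CH2:8].O=C1CCC[C:5](Cl)=[CH:1]1>>O=C1CCC[C@@:5]2(Cl)[C@@H:3](F)[CH:6]=[CH:7][CH2:8][C@@H:1]12`. To fix names, partner A is `[CH2:8]=[CH:7]/[CH:6]=[CH:3]/F`, which bears C3, C6, C7 and C8, and partner B is `O=C1[CH:1]=[C:5](Cl)CCC1`, which bears C1 and C5. What can you read off the drawing? Two new bonds close a ring: C8-C1 forms and C3-C5 forms. C3 carries the fluorine, C5 carries the chlorine, and C1 stands next to the carbonyl carbon. C8 is a plain methylene end. In the product C5 has four non-hydrogen neighbours. The reacting atoms make a ring of six at the transition state, and the approach is endo.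

How did the forecast run from there? The forecaster reasoned that the unsubstituted end of the diene should be its more reactive terminus. It expected the bond from that open end to be the more developed of the two at the saddle point. The forecaster argued that the other bond joins two halogen-bearing carbons and makes a quaternary centre, so it should stay much longer there. For the barrier the forecaster thought that both halogens burden the same forming bond and that the pairing of ends would not be the best one, so it expected a barrier raised above that of a plain diene and enone. The forecaster concluded that one developed bond and one undeveloped bond should put the transition state in the middle of the path.

Now the calculation, beginning with geometry. For the bond from the methylene end, the optimised saddle point has C8-C1 measuring 2.20 Å at the transition state. On that length, the forecast of 2.12 Å for C8-C1 came out 0.08 Å too short, which counts as a hit. What about the bond between the two halogen-bearing carbons? The same structure shows C3-C5 measuring 2.27 Å. The forecast of 2.50 Å for C3-C5 came out 0.23 Å too long.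

Next you need a convention for energies: barriers are counted from the separated molecules; unless something else is named they are given in electronic energy, in the gas phase, at ωB97M-V/def2-TZVP//B3LYP-D3(BJ)/def2-SVP. How high is the climb? The computed answer is a barrier in electronic energy above the separated molecules at ωB97M-V/def2-TZVP//B3LYP-D3(BJ)/def2-SVP in the gas phase that comes to 23.4 kcal/mol. As for the height, the blind forecast of 24.0 kcal/mol for the barrier in electronic energy above the separated molecules at ωB97M-V/def2-TZVP//B3LYP-D3(BJ)/def2-SVP in the gas phase came out 0.6 kcal/mol too high, which counts as a hit.

One question is left: where on the path does the saddle point sit? For that you look at bond orders, and the bond orders are of Wiberg's kind, in the IAO basis and the charges are IAO charges, at B3LYP-D3(BJ)/def2-SVP. In the calculation, C8-C1 has made 36% of its change in bond order at the transition state, and C3-C5 has made 35% of its change in bond order. Concerning the position, the blind forecast that the transition state would be central does not hold: the transition state is early.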